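Here is today's step, and keep the drawing in front of you: `O=C(OC)c1c(C)cc(c([c:6]([cH:2]1)[O:3][C:9](C)(C)[CH:4]=[CH2:1])=O)O>>[CH2:1]([CH:4]=[C:9](C)C)[C@@H:2]1C(C(OC)=O)=C(C)C=C(O)C([C:6]1=[O:3])=O`. The forecaster pictured one concerted shift of the allyl unit from O3 to C2. In kind, the step is the Claisen rearrangement of an allyl aryl ether. Now read the drawing with me. You have a seven-membered ring with an ester group, a methyl group, a hydroxyl group and a ring carbonyl. C9 carries two methyl groups and the vinyl unit C4 and C1. Across the arrow, C1-C2 forms and C9-O3 breaks. In the product O3-C6 and C4-C9 are double bonds, while C6-C2 and C1-C4 are single bonds.

How high should the barrier be? The forecaster judged this step against a simple allyl phenyl ether. It reasoned that this ring would have less stabilization to give up than benzene. The forecaster expected the ring carbonyl and the ester group to polarize the ring and to make the ether oxygen a better leaving partner. It thought the two methyl groups on C9 would weaken C9-O3 and would stabilize the positive charge building there. It expected the forming trisubstituted alkene to help as well. The forecaster concluded that the barrier would come out below that of the simple ether.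

And the saddle point? The forecaster expected a dissociative transition state with bond breaking ahead of bond making. It reasoned that the tertiary centre would stretch C9-O3 well past a normal single bond. C1-C2 should stay long in that picture, with the forming bond behind the breaking one.

Now you turn to the calculation. Behind both energies and geometries stands the neural network potential OrbMol v2. Energies are gas-phase electronic energy, counted from the minimum on the reactant side. Compare the two sides of the step: you get a reaction energy of -2.9 kcal/mol from start to end of the path. How high is the climb? The calculation arrives at a barrier that comes to 29.1 kcal/mol. The blind guess of 27.0 kcal/mol for the barrier lay 2.1 kcal/mol too low. The path was followed from a single initial conformer.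

GFN2-xTB provided the bond orders, of Wiberg's kind. With that in hand, look at the two bonds drawn as forming and breaking: the computation shows C1-C2 with a bond order of 0.30 in the transition state and C9-O3 with a bond order of 0.23. On the ring side you find C6-C2 with a bond order of 1.24 and O3-C6 with a bond order of 1.51. On the chain side you find C4-C9 with a bond order of 1.39 and C1-C4 with a bond order of 1.51.

What about the distances? Take the breaking bond next: the optimised structures have C9-O3 of length 1.46 Å at the path's reactant end and C9-O3 at 2.16 Å in the transition structure. The forecast of 2.30 Å for C9-O3 came out 0.14 Å too long. And the forming bond? You read C1-C2 at 1.54 Å at the product end and C1-C2 at 2.24 Å at the saddle. The guess of 2.50 Å for C1-C2 proved 0.26 Å too long. The potential stands in for ωB97M-V/def2-TZVPD. To agree with DFT on steps of this kind, the energy of the saddle point was lowered by three tenths of a kcal/mol.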